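Which groups sit on the reacting atoms? In `[CH2:4]=[CH:6][CH2:8][B:1](OC)OC` the boron B1 carries two methoxy groups and an allyl chain, bound through the methylene carbon C8. C8 is joined to C6, and C6 is double-bonded to the terminal methylene carbon C4. Apart from these chain bonds, C4, C6 and C8 carry only hydrogen. In `[O:9]=[CH:2]CC(F)F` the aldehyde carbon C2 carries the carbonyl oxygen O9, one hydrogen and a short chain: a methylene group and then a difluoromethyl group.

Which bonds have to change? The two sides of `CO[B:1](OC)[CH2:8][CH:6]=[CH2:4].FC(F)C[CH:2]=[O:9]>>CO[B:1](OC)[O:9][C@@H:2](CC(F)F)[CH2:4][CH:6]=[CH2:8]` settle that. C4-C2 forms, B1-O9 forms and C8-B1 breaks. C6-C8 rises to a double bond, while C4-C6 and O9-C2 each drop to a single bond. The product is `[CH2:8]=[CH:6][CH2:4][C@H:2](CC(F)F)[O:9][B:1](OC)OC`: B1 now carries three oxygen atoms, and C2 carries an allyl chain through C4.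

Is there a fork, if the bonds are the same on every route? There is one of shape. Two paths run through the same bond changes to the same product. On each, the reacting atoms B1, C8, C6, C4, C2 and O9 form a ring of six atoms at the transition state. On one path that ring is a chair, and on the other it is a boat.

What would one expect from the structures alone? The forecaster reasoned that the chair would keep the two methoxy groups on boron and the aldehyde chain staggered and apart. It pictured the boat forcing eclipsing along the forming ring and bringing the aldehyde chain toward the allyl fragment and the methoxy groups. The forecaster thought that the fluorines would lower both barriers similarly. The forecaster argued that the lack of extra substituents on C6 and C8 would penalize neither shape specifically. The forecaster expected that the chair path would have the lower barrier, and it guessed a definite size for the gap.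

Energies are given in electronic energy at ωB97M-V/def2-TZVP//B3LYP-D3(BJ)/def2-SVP in the gas phase, unless something else is named, and a barrier is counted from the separated molecules. The blind forecast that the chair path would have the lower barrier holds: the barrier in electronic energy above the separated molecules at ωB97M-V/def2-TZVP//B3LYP-D3(BJ)/def2-SVP in the gas phase on the chair path, 6.1 kcal/mol, is lower than that on the boat path, 12.5 kcal/mol. On the size of the gap, the blind forecast of 4.0 kcal/mol for the gap by which the chair path would lie below the other, both barriers taken in electronic energy above the separated molecules at ωB97M-V/def2-TZVP//B3LYP-D3(BJ)/def2-SVP in the gas phase, came out 2.4 kcal/mol too small.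

How do the two paths stand against each other? The chair path is favoured over the boat path, of the paths computed, and the barrier in electronic energy above the separated molecules at ωB97M-V/def2-TZVP//B3LYP-D3(BJ)/def2-SVP in the gas phase of the chair path lies 6.4 kcal/mol below that of the boat path.

What do the two saddle points look like? The optimised structure on the chair path shows 2.36 Å for C4-C2 and 1.65 Å for B1-O9 and 1.70 Å for C8-B1 at the chair transition state. The boat saddle point shows 2.33 Å for C4-C2 and 1.59 Å for B1-O9 and 1.77 Å for C8-B1 at the boat transition state. For the new boron-oxygen bond, B1-O9 at the chair transition state, 1.65 Å, is longer than that bond at the boat transition state, 1.59 Å. For the bond that breaks, C8-B1 at the chair transition state, 1.70 Å, is shorter than that bond at the boat transition state, 1.77 Å.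

The bond orders are of Wiberg's kind, in the IAO basis, at B3LYP-D3(BJ)/def2-SVP. How far have the bonds come at each saddle point? On average the three forming and breaking bonds stand at 33% of their change in bond order at the chair transition state, and on average the three forming and breaking bonds stand at 38% of their change in bond order at the boat transition state. The transition state is early in both paths.

Which of the changing bonds stands in front on each path? At the chair transition state, B1-O9 is further along than C4-C2, and at the chair transition state, B1-O9 is further along than C8-B1. B1-O9 is further along than C4-C2 at the boat transition state, and at the boat transition state, C8-B1 is less advanced than B1-O9. At the boat transition state, C8-B1 and C4-C2 are about equally far along. How evenly do the bonds change on the two paths? The synchronicity at the boat transition state, 0.73, and that at the chair transition state, 0.71, are about the same.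

What of the two ends of the reaction? The reaction energy in electronic energy between the separate, relaxed molecules of the two sides at ωB97M-V/def2-TZVP//B3LYP-D3(BJ)/def2-SVP in the gas phase on the boat path, -46.4 kcal/mol, and that on the chair path, -46.4 kcal/mol, are about the same. There is a second pair of barriers to set beside the first: the barrier in electronic energy above the separated molecules at B3LYP-D3(BJ)/def2-SVP in the gas phase on the chair path, 0.5 kcal/mol, is lower than that on the boat path, 6.3 kcal/mol.

Does the B1-O9 distance at the transition state go along with the barrier here?

In this pair the lower barrier in electronic energy above the separated molecules at ωB97M-V/def2-TZVP//B3LYP-D3(BJ)/def2-SVP in the gas phase goes with the longer B1-O9 distance at the transition state.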